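A: In `c1([C:7](=[CH2:4])c2c(cccc2)C)c(Cl)cc(cc1)Nc1c(cccc1)N`, C4 carries two hydrogens and C7 carries two aryl rings, one with an ortho methyl group and the other with an ortho chlorine. In `[C:8](C)(C)C`, C8 carries three methyl groups.

B: And the whole step as drawn?

A: It reads `c1(ccccc1Nc1cc(Cl)c(cc1)[C:7](=[CH2:4])c1c(cccc1)C)N.[C:8](C)(C)C>>c1c(Nc2ccc([C:7](c3ccccc3C)[CH2:4][C:8](C)(C)C)c(Cl)c2)c(ccc1)N`. What happens here is an addition of a carbon radical to the unsubstituted end of a vinyl arene.

B: Which bonds change?

A: C4-C8 forms, and C4-C7 falls to a single bond.

B: What would one expect from the drawing alone?

A: The forecaster reasoned that C4 bears only hydrogens and that the tert-butyl radical should meet slight hindrance there. It expected the two ortho groups to keep the rings from lying coplanar with the alkene. The forecaster argued that only part of the benzylic stabilisation would be felt at the saddle point and that the barrier should benefit less from it. It reasoned that counting from the bound partners should raise the barrier over counting from separated ones. It expected a strongly exothermic step, with an early transition state and a long forming bond.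

B: How long is that forming bond in the calculation?

A: The optimised structure shows a C4-C8 separation of 2.30 Å at the saddle point. The forecast of 2.35 Å for C4-C8 turned out 0.05 Å too long.

B: And the other bond?

A: The computation shows C4-C7 at 1.33 Å at the path's start, then C4-C7 at 1.36 Å in the transition structure, then C4-C7 at 1.50 Å in the path's last minimum.

B: How high is the climb?

A: First the convention: numbers mean gas-phase electronic energy, counted from the partners' complex. The origin of both geometries and energies is OrbMol v2, which is a neural network potential. The climb comes out as a barrier of 6.3 kcal/mol. Concerning its height, the blind guess of 6.0 kcal/mol for the barrier was 0.3 kcal/mol too low. The barrier starts from a single arrangement and conformer of the partners, and a lower one is not ruled out.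

B: Where does the step finish?

A: The calculation gives a reaction energy that comes to -25.8 kcal/mol from start to end of the path. The potential approximates ωB97M-V/def2-TZVPD.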